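`CC(=O)Oc1cc[c:8]([O:1]/[C:7](C)=[N:5]/C)cc1`

C8-N5 forms and C8-O1 breaks, as this drawing has it: `CC(=O)Oc1cc[c:8]([O:1]/[C:7](C)=[N:5]/C)cc1>>CC(=O)Oc1cc[c:8]([N:5](C)[C:7](C)=[O:1])cc1`. The step drawn here, read from left to right, is a Chapman rearrangement.

The reactant is an aryl imidate, a neutral molecule built on a benzene ring. The ring carries two groups on opposite carbons: an acetoxy group on one and the oxygen O1 on the other, C8. C8 bears no hydrogen, and each of the two ring carbons beside it bears one. O1 has two carbon neighbours, C8 and C7. C7 carries a methyl group and is double-bonded to N5, and N5 carries a methyl group of its own.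

The product is an isomer of the reactant and also neutral: an aryl acetamide with the same para pattern on its ring. Its nitrogen, N5, is bonded to three carbons: C8, C7 and the methyl carbon. C7 is now the carbonyl carbon of the amide, and O1 is the carbonyl oxygen, with C7 as its one neighbour.

The ring carbon C8 has exchanged an oxygen neighbour for a nitrogen neighbour. O1-C7 rises to a double bond, and C7-N5 drops to a single bond.

Each reaction energy is taken between the reactant and the product, each at its lowest located minimum; the comparison is of electronic energies in the gas phase; the geometries come from B3LYP-D3(BJ)/def2-SVP and stay the same at both levels. This step's reaction energy is -19.2 kcal/mol at B3LYP/def2-SVP and -21.5 kcal/mol at B3LYP-D3(BJ)/def2-SVP; the shift is -2.3 kcal/mol. For this class (151 counted steps), the median shift is -2.4 kcal/mol, with eight of ten between -3.4 kcal/mol and -1.7 kcal/mol; this step, one of those counted, lies inside that span. With a further step of this class in hand, the reaction energy at B3LYP-D3(BJ)/def2-SVP is estimated as the one at B3LYP/def2-SVP less 2.4 kcal/mol, with a margin of 1.0 kcal/mol, that span's farthest reach from its median; it is the shift's spread that the margin measures: how near either level comes to the true value is another matter. This step by the rule: -19.2 kcal/mol less 2.4 kcal/mol comes to -21.6 kcal/mol; the calculation at B3LYP-D3(BJ)/def2-SVP has -21.5 kcal/mol; the difference, 0.1 kcal/mol, is inside the margin.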